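`C/[N+:5]([CH2-:9])=[CH:3]/C#N.C/[CH:8]=[CH:4]/C#N`

Let us start with the bonds. Two new carbon-carbon bonds have to be made: C3-C4 forms, and C9-C8 forms. Nothing breaks outright. On the board we have the first partner, `C/[N+:5]([CH2-:9])=[CH:3]/C#N`, and the second, `C/[CH:8]=[CH:4]/C#N`, and what they give is `C[N:5]1[CH2:9][C@H:8](C)[C@@H:4](C#N)[C@H:3]1C#N`.

We read the drawings slowly. In the first partner N5 carries the formal positive charge and a methyl group, C9 is the methylene end with the formal negative charge, and C3 is the other carbon on N5, bearing a cyano group. In the second partner C8 carries a methyl group and C4 carries a cyano group, and the two are joined by a double bond. The product is a five-membered ring. Going round it we meet N5, C9, C8, C4 and C3. The bond C4-C8 drops to a single bond, and so does C3-N5. In the ring the two cyano groups sit on neighbouring carbons, C3 and C4, and the methyl group of C8 is next to the methylene carbon C9. The transition state that we follow is the exo one.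

What do we want to know? Where on the path does the transition state lie? How high is it? And do the two new bonds change as a pair, or one and then the other?

To follow a bond we need a yardstick: the bond orders are of Wiberg's kind, in the IAO basis. For the energies we also need a convention: what follows is electronic energy at B3LYP-D3(BJ)/def2-SVP in the gas phase wherever nothing else is named, with each barrier counted from the complex of the two partners.

Now we walk along the path from the reactant end. We stop on the way up and look at the two gaps between the partners, the one between C3 and C4 and the one between C9 and C8. There, 26% into the stretch of the path in which the bonds change, the electronic energy at B3LYP-D3(BJ)/def2-SVP in the gas phase stands at 11.9 kcal/mol above the complex of the two partners; C3-C4 is 2.82 Å long (bond order 0.11), C9-C8 is 2.40 Å long (0.21).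

Next we ask for the top of the hill. On its position the calculation is plain: the transition state comes at 33% of the stretch of the path in which the bonds change. At that summit we find a barrier in electronic energy above the complex of the two partners at B3LYP-D3(BJ)/def2-SVP in the gas phase that comes to 12.5 kcal/mol. A single-point energy on the same geometry yields a barrier in electronic energy above the complex of the two partners at ωB97M-V/def2-TZVP//B3LYP-D3(BJ)/def2-SVP in the gas phase that comes to 14.7 kcal/mol.

Beyond the summit we keep our eyes on the same two contacts. How do the two carbon-carbon distances stand when the ring has all but closed, and where is the energy then? At the product end, 99% into the stretch of the path in which the bonds change, the electronic energy at B3LYP-D3(BJ)/def2-SVP in the gas phase stands at 28.1 kcal/mol below the complex of the two partners; C3-C4 is 1.69 Å long (bond order 0.87), C9-C8 is 1.56 Å long (0.97).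

That leaves the question of sequence for the two new bonds, and here the computed path speaks for itself: along the path C9-C8 changes before C3-C4.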